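The forecaster could see the structures, the bonds that change, the level and the medium; it could see no number of the calculation. The step drawn here, read from left to right, is a 1,3-dipolar cycloaddition of an azomethine ylide to an alkene. Partner A is `[CH2-:2]/[N+:1](C)=[CH:6]\CC`, which bears N1, C2 and C6, and partner B is `[CH2:5]=[CH:3]C`, which bears C3 and C5. In the drawing of partner A, N1 stands between C2, a methylene end, and C6, which carries an ethyl group, and N1 also bears a methyl group. In partner B, C3 carries a methyl group and C5 is the unsubstituted end of the double bond. C2-C5 forms and C6-C3 forms, and a five-membered ring closes. The drawing alone leaves open how high the barrier stands, how long these two bonds are at the saddle point, and where on the path that point lies.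

The forecaster reasoned that partner A was a high-lying dipole rich in electrons and that even a plain alkene should add to it fast. It reasoned that the methyl group of partner B would give no strong electronic bias. The forecaster thought the barrier would be set mostly by the loss of conjugation in partner A. It expected the ethyl group on C6 and the methyl group on C3 to add to that barrier.

The two forming bonds should not be equally advanced, to the forecaster. It reasoned that C2 and C5 would approach each other freely, with the more nucleophilic end of the dipole meeting the less substituted carbon. So C2-C5 should be the shorter bond at the transition state. C6-C3 should lag, because the ethyl group and the methyl group would make that approach more difficult. The forecaster reasoned that two new sigma bonds at the cost of one pi bond and a delocalized ylide would make the step strongly exothermic. It concluded that the transition state should lie early, with long forming bonds.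

What follows is enthalpy at ωB97M-V/def2-TZVP on geometries from B3LYP-D3(BJ)/def2-SVP in the gas phase wherever nothing else is named, with each barrier counted from the separated molecules. Between the two ends of the step lies a reaction energy of -66.6 kcal/mol in enthalpy between the separate, relaxed molecules of the two sides at ωB97M-V/def2-TZVP//B3LYP-D3(BJ)/def2-SVP in the gas phase. On the way to the product the calculation finds a 4.3 kcal/mol barrier in enthalpy above the separated molecules at ωB97M-V/def2-TZVP//B3LYP-D3(BJ)/def2-SVP in the gas phase. The blind forecast of 13.0 kcal/mol for the barrier in enthalpy above the separated molecules at ωB97M-V/def2-TZVP//B3LYP-D3(BJ)/def2-SVP in the gas phase came out 8.7 kcal/mol too high.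

Bringing the two partners into their saddle-point geometries has a price. The electronic distortion energy of partner A at B3LYP-D3(BJ)/def2-SVP in the gas phase, 8.4 kcal/mol, is larger than that of partner B, 4.9 kcal/mol. Against that distortion stands an electronic interaction energy of -14.0 kcal/mol between the two distorted partners at the transition state at B3LYP-D3(BJ)/def2-SVP in the gas phase. The frontier orbitals come next. The levels on the ylide side are the HOMO of partner A at -4.1 eV at B3LYP-D3(BJ)/def2-SVP and the LUMO of partner A at 0.1 eV at B3LYP-D3(BJ)/def2-SVP. Next to them stand the HOMO of partner B at -7.0 eV at B3LYP-D3(BJ)/def2-SVP and the LUMO of partner B at 0.4 eV at B3LYP-D3(BJ)/def2-SVP. The gap from the HOMO of partner A to the LUMO of partner B at B3LYP-D3(BJ)/def2-SVP, 4.5 eV, is smaller than the gap from the HOMO of partner B to the LUMO of partner A at B3LYP-D3(BJ)/def2-SVP, 7.1 eV.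

Now the geometry of the two new bonds. The optimised structure has C6-C3 at 2.43 Å at the transition state, beside C6-C3 at 1.55 Å at the product end of the path. The blind forecast of 2.38 Å for C6-C3 at the transition state came out 0.05 Å too short, which counts as a hit. For the other new bond the calculation places C2-C5 at 2.50 Å, beside C2-C5 at 1.53 Å at the product end of the path. The blind forecast of 2.20 Å for C2-C5 at the transition state came out 0.30 Å too short. C6-C3 at the transition state, 2.43 Å, is shorter than C2-C5, 2.50 Å. The forecaster's guess that C2-C5 would be the shorter bond does not hold.

Distance is one measure of the saddle point, and the distribution of electrons is another. The charges are IAO charges and the bond orders are of Wiberg's kind, in the IAO basis, at B3LYP-D3(BJ)/def2-SVP. Between the two molecules, partner A has given up 0.13 e of charge at the transition state, and partner B has taken up 0.13 e of charge at the transition state. The forming bonds carry a C6-C3 bond order of 0.26 at the transition state and a C2-C5 bond order of 0.27. The three bonds inherited from the reactants stand at a C6-N1 bond order of 1.30, a C2-N1 bond order of 1.32 and a C3-C5 bond order of 1.66. The two forming bonds have made 24% of their change in bond order on average. Along the path C2-C5 and C6-C3 change together, and the path has a single stage. The blind forecast that the transition state would be early holds: the saddle point is early.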